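Question: for the double hydrogen transfer `C=[C:5]=[CH2:3].C=C[CH:7]=[CH2:1]>>C=C[C:7]#[CH:1].C=[CH:5][CH3:3]`, what did a forecast made from the structures alone say about the barrier, the changing bonds and the look of the saddle point, and what does the calculation give?

The forecaster had the drawn structures, the list of bonds that change, the level of theory and the medium in view; the energies, lengths and bond orders of the calculation were hidden from it. The structures themselves are quickly read. The reactants are `C=[C:5]=[CH2:3]` and `C=C[CH:7]=[CH2:1]`, the products `[CH:1]#[C:7]C=C` and `C=[CH:5][CH3:3]`. H1-C1 breaks and H7-C7 breaks, while C3-H1 forms and C5-H7 forms. C1 and C7 are neighbours in one reactant, C3 and C5 are neighbours in the other, so the two hydrogens and these four carbons make a ring of six atoms at the transition state.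

The forecaster reasoned that bonds between carbon and hydrogen are strong and that neither partner is polar. It reasoned that the hydrogens would therefore have no strong push to move as protons or as hydrides. Two such bonds would have to be partly given up while the new ones were still weak, and that was expected to be costly. The forecaster judged that the two sides should be close to balanced in energy. It thought that making a triple bond from a double bond would cost about what saturating the cumulated carbon would give back. The vinyl group on C7 was expected to steady the growing unsaturation, and C5 was expected to take up hydrogen readily. The forecaster concluded that the barrier would be costly yet attainable. From the balanced energies the forecaster pictured a central transition state, and it expected each hydrogen to sit roughly equally distant from its two carbons.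

Now the saddle point of the calculation. The four bonds to hydrogen come out as 1.52 Å for C3-H1 and 1.24 Å for C5-H7 and 1.25 Å for H1-C1 and 1.50 Å for H7-C7 at the transition state. For what follows, the charges are IAO charges and the bond orders are of Wiberg's kind, in the IAO basis, at B3LYP-D3(BJ)/def2-SVP on the data set's geometries. On the two forming bonds, the bond order of C5-H7 at the transition state, 0.59, is larger than that of C3-H1, 0.35. On the two breaking bonds, the bond order of H1-C1 at the transition state, 0.60, is larger than that of H7-C7, 0.32. Expressed as shares of the change, H7-C7 has made 66% of its change in bond order at the transition state, and C3-H1 has made 36% of its change in bond order. Over the whole ring, the four forming and breaking bonds have made 51% of their change in bond order on average, and the calculation gives a synchronicity of 0.82 at the transition state.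

The energies need a convention: unless something else is named, an energy here is an electronic energy at B3LYP-D3/TZVP in the gas phase, and a barrier is counted from the separate reactants, each as the data set optimised it on its own. The energies are the RGD1 data set's own, at B3LYP-D3/TZVP; the set assigned the saddle point to this reaction with a trained classifier and reports no path followed from it at a DFT level; bond orders and charges are ours, at B3LYP-D3(BJ)/def2-SVP on the data set's geometries. The calculation gives a barrier of 58.2 kcal/mol in electronic energy at B3LYP-D3/TZVP in the gas phase (above the separate reactants, each as the data set optimised it on its own). For the balance of the two sides it gives a reaction energy of 4.7 kcal/mol in electronic energy at B3LYP-D3/TZVP in the gas phase (between the molecules of the two sides, each as the data set optimised it on its own). The back reaction has a 53.5 kcal/mol reverse barrier in electronic energy at B3LYP-D3/TZVP in the gas phase (above the separate products, each as the data set optimised it on its own).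

The verdicts come guess by guess. On the height: the blind forecast of 55.0 kcal/mol for the barrier in electronic energy at B3LYP-D3/TZVP in the gas phase (above the separate reactants, each as the data set optimised it on its own) came out 3.2 kcal/mol too low. On the place of the saddle point: the blind forecast that the transition state would be central holds: the saddle point is central. On the forming bond at the allene's terminal carbon: the blind forecast of 1.35 Å for C3-H1 at the transition state came out 0.17 Å too short. On the breaking bond at the diene's inner carbon: the forecast of 1.40 Å for H7-C7 came out 0.10 Å too short, which counts as a hit.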